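Start with what is drawn. The reactant `C[c:4]1[n:8][n:3][c:9](N)[nH:7]1` is a five-membered ring of two carbons and three nitrogens. C4 carries a methyl group and sits between N8 and N7. N7 carries the ring hydrogen. C9 carries an amino group and sits between N7 and N3, and N3 is bonded to N8. The product `[H]/[N:7]=[C:9](\N)[N:3]1[N:8]=[C:4]1C` keeps every atom but rearranges the skeleton. C4-N3 forms and N7-C4 breaks. N3 is already joined to N8, and N8 to C4, so the new bond closes a three-membered ring of C4, N8 and N3. C9 ends up outside that ring, attached to N3, still holding its amino group and now drawn with a double bond to N7. The four reacting atoms C4, N7, C9 and N3 make up a four-membered ring at the transition state.

What would one expect from these drawings alone? The forecaster reasoned that the reactant's delocalised five-membered ring is given up for a small ring with an internal double bond. It thought that the unit left outside the ring would give back only part of what is lost. The product should therefore lie above the reactant, and the barrier was expected to be very high. The forecaster reasoned that a product so high in energy should pull the transition state toward the product side. It also reasoned that the five-membered ring must open before C4 can reach N3, so that the breaking should come ahead of the forming. The forecaster pictured one continuous passage over one crest, and it expected no resting point on the way.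

Now to the path itself. Two conventions come in here: unless something else is named, an energy here is an electronic energy at B3LYP-D3(BJ)/def2-SVP in the gas phase, and a barrier is counted from the minimum at the reactant end of the path, and by bond order is meant the Wiberg bond order in the IAO basis.

The place to look is the middle of the bond-changing stretch, where C4 sits between its old partner N7 and its new partner N3. The calculation gives the following for the molecule there: at 52% of the stretch of the path in which the bonds change the electronic energy at B3LYP-D3(BJ)/def2-SVP in the gas phase is 90.0 kcal/mol above the minimum at the reactant end of the path, with C4-N3 at 1.95 Å (bond order 0.32), N7-C4 at 1.99 Å (0.43).

Where is the crest? The calculation finds that the transition state lies at 60% of the stretch of the path in which the bonds change. The climb to it comes out as a barrier of 92.6 kcal/mol in electronic energy above the minimum at the reactant end of the path at B3LYP-D3(BJ)/def2-SVP in the gas phase. A second energy on the same geometry gives a barrier of 90.7 kcal/mol in electronic energy above the minimum at the reactant end of the path at ωB97M-V/def2-TZVP//B3LYP-D3(BJ)/def2-SVP in the gas phase. On the height, the blind forecast of 78.0 kcal/mol for the barrier in electronic energy above the minimum at the reactant end of the path at B3LYP-D3(BJ)/def2-SVP in the gas phase came out 14.6 kcal/mol too low.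

On where the crest sits, the blind forecast that the transition state would be late does not hold: judged by how far the bond changes have come, the transition state is central.

Beyond the crest, the thing to watch is the closing of the three-membered ring, and what remains between N7 and C4. According to the calculation, at 76% of the stretch of the path in which the bonds change the electronic energy at B3LYP-D3(BJ)/def2-SVP in the gas phase is 84.8 kcal/mol above the minimum at the reactant end of the path, with C4-N3 at 1.68 Å (bond order 0.73), N7-C4 at 2.13 Å (0.18).

Do the two bonds change as a pair or in turn? On the sequence, the blind forecast that N7-C4 would change before C4-N3 along the path holds: along the path N7-C4 changes before C4-N3.

That leaves the outline of the path as a whole, and here the forecast that the path would run in one stage holds: the path has a single stage.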